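One bond has to be made and none has to be broken in `Clc1cs[c:8]([N:2]=[N+:5]=[N-:9])[n:6]1>>Clc1cs[c:8]2[n:2][n:5][n:9][n:6]12`: the bond to make is N6-N9, between the ring nitrogen N6 and the nitrogen N9 at the open end of the azide chain. Three further bonds, C8-N2, N5-N9 and C8-N6, stand on both sides of the drawing, and we keep them on the board as well.

As drawn, from left to right, this step is an azide-tetrazole ring closure.

Let us read the left side slowly. We have a five-membered ring that holds a sulfur atom, the carbon C8, the nitrogen N6, a carbon with a chlorine on it and a carbon with a hydrogen on it. C8 stands between the sulfur and N6. The carbon with the chlorine is the other neighbour of N6. The azide chain hangs on C8 and runs N2, N5, N9, with a formal plus charge on N5 and a formal minus charge on N9. Now we count the atoms from N6 round through C8, N2, N5 and N9. That makes five, so N6-N9 closes a second five-membered ring. On the right side the two rings share C8-N6, and the drawing carries no formal charges. The chlorine, the sulfur and the carbon with the hydrogen stand in the same places on both sides.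

That leaves us with a few open questions on the board. How high is the pass between the two sides? Where on the path does the transition state lie? Does the path run in a single stage or in several? And where does the right side stand in energy against the left?

We need a convention for the heights we are going to write down: barriers are counted from the minimum at the reactant end of the path; unless something else is named they are given in electronic energy, in the gas phase, at B3LYP-D3(BJ)/def2-SVP. For the bonds we need one too. Bond orders are Wiberg bond orders in the IAO basis.

We stop inside the stretch in which the bonds change and watch the atoms N6 and N9: how far apart they stand, and what bond order they share there. 51% into the stretch of the path in which the bonds change, the electronic energy at B3LYP-D3(BJ)/def2-SVP in the gas phase stands at 26.2 kcal/mol above the minimum at the reactant end of the path; N6-N9 is 1.91 Å long (bond order 0.50).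

Where, then, is the transition state on this stretch? The transition state lies at 53% of the stretch of the path in which the bonds change. Judged by how far the bond changes have come, the transition state is central.

And how many stages does the path have? The path has a single stage.

Now the height of the pass. The climb comes out as a 26.2 kcal/mol barrier in electronic energy above the minimum at the reactant end of the path at B3LYP-D3(BJ)/def2-SVP in the gas phase. Beside it stands a 23.8 kcal/mol barrier in electronic energy above the minimum at the reactant end of the path at ωB97M-V/def2-TZVP//B3LYP-D3(BJ)/def2-SVP in the gas phase.

The new bond needs its own place on the path. At what point has N6-N9 come to its midway mark? N6-N9 is half changed at 60% of the stretch of the path in which the bonds change.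

We walk on to the close of the stretch and look at the same pair of atoms once more. 100% into the stretch of the path in which the bonds change, the electronic energy at B3LYP-D3(BJ)/def2-SVP in the gas phase stands at 13.9 kcal/mol above the minimum at the reactant end of the path; N6-N9 is 1.41 Å long (bond order 1.11). The point at 100% of that stretch is not the path's end: its energy stands 3.7 kcal/mol above the minimum at the product end of the path. The step has a reaction energy in electronic energy between the minima at the two ends of the path at B3LYP-D3(BJ)/def2-SVP in the gas phase that comes to 10.2 kcal/mol.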